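The forecaster thought of charge on seeing these structures. Two neutral molecules stand on the left of the arrow and a pair of ions on the right: `C1CN(CCN1c1ccccc1)[C@@H]1[C@H](O)CC[N:1](CC#C)C1.C[CH2:8][Br:5]>>C#CC[N@+:1]1([CH2:8]C)CC[C@@H](O)[C@@H](N2CCN(c3ccccc3)CC2)C1.[Br-:5]`. The change drawn is a displacement of halide from an alkyl halide by a tertiary amine. The substrate is a six-membered ring with one nitrogen in it, and that ring also bears a hydroxyl group and a piperazine unit with a phenyl group on it. The nitrogen N1 carries a propargyl arm. In the bromoethane, C8 is the carbon that bears bromine. N1-C8 forms and C8-Br5 breaks.

The forecaster pictured N1 attacking C8 from behind. It reasoned that the ring and the propargyl arm would get in the way of that approach. It thought the alkynyl group and the nearby hydroxyl and amino groups would slightly weaken N1 as a nucleophile. The methyl group on C8 should add further hindrance. Against that, the forecaster argued that the large substrate should offer attraction and help with the growing separation of charge. Bromide should also be a good leaving group. Attractive contacts at the saddle point should pull the barrier down somewhat. From all this the forecaster inferred a figure for the barrier.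

The forecaster reasoned that C8-Br5 would stretch strongly, since charge would have to build before the ions could be stabilised. It expected N1-C8 to stay clearly longer than in the product, and the methyl group on C8 should keep it slightly longer than for a methyl case.

Now the calculation. OrbMol v2 (a neural network potential) supplied energies and coordinates. For the energies, barriers count from the separate molecules, in gas-phase electronic energy, unless noted. This step comes out with a barrier of 25.0 kcal/mol. The blind forecast of 19.0 kcal/mol for the barrier turned out 6.0 kcal/mol too low. The path was followed from a single starting conformer.

Next comes the geometry of the saddle point, which has an angle N1-C8-Br5 of 160° at the saddle point. The forming bond is the one to look at now. The product has an N1-C8 separation of 1.52 Å at the product end of the path, and the computed saddle point has N1-C8 of length 1.97 Å at the saddle. The guess of 2.00 Å for N1-C8 was 0.03 Å too long.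

GFN2-xTB gave charges and Wiberg bond orders. The transition state has N1-C8 with a bond order of 0.37 at the transition state and C8-Br5 with a bond order of 0.50.

The bond to bromine gets the same check. The reactant has C8-Br5 measuring 1.96 Å at the path's reactant end, and the saddle point has a C8-Br5 distance of 2.56 Å in the transition structure. The guess of 2.50 Å for C8-Br5 was 0.06 Å too short. The potential aims to copy ωB97M-V in def2-TZVPD.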